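Study note, oxazole case. Start with the groups as drawn in `c1coc([C:3]#[N+:7][N-:8][CH:9]=[CH2:6])n1>>c1coc([C:3]2=[N:7][N:8]=[CH:9][CH2:6]2)n1`. C3 carries an oxazole ring, attached through the ring carbon that lies between the ring oxygen and the ring nitrogen, and C3 has no hydrogen. N7 and N8 carry no substituent and no hydrogen; they are plain links in the chain. C9 carries one hydrogen, and C6 is a methylene end with two hydrogens.

The step drawn here, read from left to right, is a 1,5-electrocyclisation of an N-vinyl nitrile imine.

The reactant is an open chain of five atoms, running C3, N7, N8, C9, C6, with the oxazole ring on the C3 end. That ring appears unchanged on both sides of the reaction, and none of its atoms has a label. Formal charges stand on two neighbouring atoms: plus on N7, minus on N8. C3-N7 is drawn as a triple bond, N8-N7 and N8-C9 as single bonds, C9-C6 as a double bond. C3 and C6, the two ends of the chain, share no bond in the reactant.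

Now the changes, read between the two drawings. C3-C6 forms, and it is the one new bond; no bond breaks. C3-N7 drops to a double bond. C9-C6 drops to a single bond. N8-C9 rises to a double bond. N8-N7 is drawn single on both sides. Both formal charges are gone from the drawing of the product.

The product, `[CH:9]1=[N:8][N:7]=[C:3](c2ncco2)[CH2:6]1`, is a five-membered ring of three carbons and two nitrogens, closed through the two chain ends. C3 bears the oxazole ring there, and C6 stands in the ring as a methylene between two ring carbons, with the hydrogen on C9 still in place.

In this class one molecule passes through the saddle point; level, geometries and harmonic frequencies: B3LYP-D3(BJ)/def2-SVP, gas phase; both barriers count from the reactant at its lowest located minimum. Added here is the change in zero-point energy, the energy that a molecule's vibrations keep even at absolute zero. In electronic energy 17.4 kcal/mol, with zero-point energy 16.7 kcal/mol: this reaction's correction comes to -0.7 kcal/mol. Over 99 counted reactions of the class: a median of -0.7 kcal/mol, -0.8 kcal/mol to -0.5 kcal/mol for four in five. A margin of 0.2 kcal/mol around the electronic barrier less 0.7 kcal/mol took in at least four in five of these reactions: keep it for a further reaction. 17.4 kcal/mol less 0.7 kcal/mol leaves 16.7 kcal/mol; computed: 16.7 kcal/mol; the gap, 0.0 kcal/mol, lies inside the margin.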